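`COC(OC)[CH2:4][CH2:1][S@:8](C)=[O:3]>>COC(OC)[CH:4]=[CH2:1].C[S:8][OH:3]`

`C[S@@:8](=[O:3])[CH2:1][CH2:4]c1ccccc1F>>C[S:8][OH:3].Fc1ccccc1[CH:4]=[CH2:1]`

As drawn, from left to right, either reaction is a sulfoxide syn elimination.

The single change is the group on C4: the dimethoxymethyl member carries there a carbon with two methoxy groups and one hydrogen, and the 2-fluorophenyl member carries a benzene ring with a fluorine on the ring carbon beside the point of attachment. Each molecule is a methyl sulfoxide. Sulfur S8 holds a methyl group and the oxygen O3, and it is tied to a two-carbon chain: C1 is the methylene on sulfur, and C4 is the next carbon, bearing the varied group and the hydrogen H4. In both reactions one bond forms and two break: H4-O3 forms, H4-C4 breaks and C1-S8 breaks, while C4-C1 rises to a double bond and S8-O3 drops to a single bond. The varied group stands directly on C4, the atom whose bond to H4 breaks, and next to C1. Each reaction gives two products. One is an alkene with C1 as its methylene end and C4 bearing the varied group. The other is the small sulfenic acid in which S8 holds the methyl group and O3, with the former H4 on O3.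

Gaps of 1.0 kcal/mol or less are left uncalled; every barrier below is an electronic energy in the gas phase; each structure is the one optimised at B3LYP-D3(BJ)/def2-SVP, whatever the level of its energy; the two barriers have the same kind of zero: the reactant at its lowest located minimum. For the dimethoxymethyl member the barrier at B3LYP-D3(BJ)/def2-SVP is 22.4 kcal/mol, for the 2-fluorophenyl member it is 24.5 kcal/mol; the dimethoxymethyl member's is the lower by 2.1 kcal/mol. At B3LYP-D3(BJ)/def2-TZVP the barrier is 29.4 kcal/mol for the dimethoxymethyl member and 30.5 kcal/mol for the 2-fluorophenyl member, a gap of 1.1 kcal/mol with the dimethoxymethyl member as the lower. The barriers move by +7.0 kcal/mol for the dimethoxymethyl member and by +6.0 kcal/mol for the 2-fluorophenyl member between B3LYP-D3(BJ)/def2-SVP and B3LYP-D3(BJ)/def2-TZVP; the gap between the two, counted as the 2-fluorophenyl member's barrier less the dimethoxymethyl member's, changes from +2.1 kcal/mol to +1.1 kcal/mol, by 1.0 kcal/mol. Across 74 counted pairs of 69 reactions in this class, a gap moves by 0.7 kcal/mol in the median where a barrier moves by 6.2 kcal/mol (sizes alone), and by 1.5 kcal/mol or less in eight pairs of ten; 59 of the pairs have a gap that is called at B3LYP-D3(BJ)/def2-SVP: at B3LYP-D3(BJ)/def2-TZVP the order is kept in 54 of these, turned round in none and too close to call in 5; this pair is among those counted. If a further pair of this class is in question, the gap at B3LYP-D3(BJ)/def2-SVP stands for the gap at B3LYP-D3(BJ)/def2-TZVP, give or take 1.5 kcal/mol in eight cases of ten; a single barrier is another matter: its median move, 6.2 kcal/mol, is at least twice the gap's, 0.7 kcal/mol; how true either level is lies outside these numbers. This pair's gap moves by 1.0 kcal/mol, within the allowance of 1.5 kcal/mol; the pair's order holds: the dimethoxymethyl member has the lower barrier at B3LYP-D3(BJ)/def2-SVP and at B3LYP-D3(BJ)/def2-TZVP.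

How often such an estimate holds was counted on some computed cases of the class; for further cases it may hold less often.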